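The bonds to make and break stand in `CC(C)(C)[N+:1](=[CH2:3])[O-:6].FC(F)(F)[C:5]#[CH:7]>>CC(C)(C)[N:1]1[CH2:3][CH:7]=[C:5](C(F)(F)F)[O:6]1`: C3-C7 and O6-C5 form, C3-N1 drops to a single bond, and C7-C5 drops to a double bond. As drawn, from left to right, this step is a 1,3-dipolar cycloaddition of a nitrone to an alkyne. On the left stand two molecules. The nitrone `[CH2:3]=[N+:1]([O-:6])C(C)(C)C` has a positively charged nitrogen, N1, which carries a tert-butyl group, a double bond to the methylene carbon C3, and a single bond to O6, the oxygen with the negative charge. The alkyne `[CH:7]#[C:5]C(F)(F)F` is a terminal one: C7 carries a hydrogen, and C5 carries the trifluoromethyl group. No atom leaves either partner, and no link between two atoms is lost outright. On the right stands one molecule, `CC(C)(C)[N:1]1[CH2:3][CH:7]=[C:5](C(F)(F)F)[O:6]1`, a dihydroisoxazole with no formal charges. Its ring has five atoms: N1, C3, C7, C5 and O6. In that ring, C5 has O6 and the trifluoromethyl group on it, C7 has its hydrogen, and the ring's one double bond lies between these two carbons. Electronic energies in the gas phase are used throughout; a reaction energy is the difference between the separate, relaxed molecules of the two sides; both levels are run on one set of geometries, from B3LYP-D3(BJ)/def2-SVP. At B3LYP/def2-SVP this step's reaction energy is -47.8 kcal/mol; at B3LYP-D3(BJ)/def2-SVP it is -54.1 kcal/mol; the shift is -6.3 kcal/mol. Among the 416 steps counted for this class, the shift has a median of -6.9 kcal/mol, eight of ten from -8.7 kcal/mol to -5.4 kcal/mol; this step is among those counted and lies inside that span. For a further step of this class, the estimate of the reaction energy at B3LYP-D3(BJ)/def2-SVP is the value at B3LYP/def2-SVP less 6.9 kcal/mol, allowing 1.8 kcal/mol, that span's farthest reach from its median; the margin tells how well the one level can stand in for the other in this class, not how accurate either is. This step by the rule: -47.8 kcal/mol less 6.9 kcal/mol comes to -54.7 kcal/mol; at B3LYP-D3(BJ)/def2-SVP the calculation gives -54.1 kcal/mol; 0.6 kcal/mol apart, inside the margin.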